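`CC(=O)/[CH:1]=[N+:5](/C)[O-:3].O=C[CH:7]=[CH2:2]`

Two bonds have to be made: C1-C7 forms and O3-C2 forms. No bond of either molecule is broken outright. The partners are `CC(=O)/[CH:1]=[N+:5](/C)[O-:3]`, in which C1 is doubly bonded to the positively charged N5 and N5 bears the negatively charged O3, and `O=C[CH:7]=[CH2:2]`, in which C7 carries the aldehyde group and C2 is the methylene end. In the drawn product `CC(=O)[C@H:1]1[N:5](C)[O:3][CH2:2][C@H:7]1C=O` C1-N5 drops to a single bond, and C7-C2 drops to a single bond as well. The formal charges on N5 and O3 are gone in the product. C1 keeps its acetyl group and N5 its methyl group.

At the saddle point the reacting atoms C1, N5, O3, C2 and C7 form a ring of five atoms, and its shape is exo. This saddle point and the minima on both sides of it were optimised at B3LYP-D3(BJ)/def2-SVP in the gas phase. Every other level enters as a single point on those geometries.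

What is open is the size of the barrier. How high does the saddle point stand above the two separated molecules? By how much does that number differ when the same set of geometries is evaluated at another level? A convention is needed for the energies: barriers are counted from the separated molecules; unless something else is named they are given in electronic energy, in the gas phase, at B3LYP-D3(BJ)/def2-SVP.

The shifts come before the barriers themselves, and the level that keeps the basis set of the geometry is taken up at the start. Set against B3LYP-D3(BJ)/def2-SVP, B3LYP/def2-SVP//B3LYP-D3(BJ)/def2-SVP raises the barrier, counted from the separated molecules, by 9.1 kcal/mol, both in electronic energy in the gas phase. Next comes the level that keeps the geometry's functional and its correction term and exchanges the basis set. Set against B3LYP-D3(BJ)/def2-SVP, B3LYP-D3(BJ)/def2-TZVP//B3LYP-D3(BJ)/def2-SVP raises the barrier, counted from the separated molecules, by 5.6 kcal/mol, both in electronic energy in the gas phase.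

Now the barriers, in that order of levels. At the geometry's own level the calculation finds a barrier of 5.5 kcal/mol in electronic energy above the separated molecules at B3LYP-D3(BJ)/def2-SVP in the gas phase. The single points of the second level yield a barrier of 14.6 kcal/mol in electronic energy above the separated molecules at B3LYP/def2-SVP//B3LYP-D3(BJ)/def2-SVP in the gas phase. For the remaining level the computed value is a barrier of 11.1 kcal/mol in electronic energy above the separated molecules at B3LYP-D3(BJ)/def2-TZVP//B3LYP-D3(BJ)/def2-SVP in the gas phase.

The reaction energies are taken in the same sequence. The ring closure comes with a reaction energy of -24.0 kcal/mol in electronic energy between the separate, relaxed molecules of the two sides at B3LYP-D3(BJ)/def2-SVP in the gas phase. The second level has a reaction energy of -16.3 kcal/mol in electronic energy between the separate, relaxed molecules of the two sides at B3LYP/def2-SVP//B3LYP-D3(BJ)/def2-SVP in the gas phase. The third level has a reaction energy of -16.2 kcal/mol in electronic energy between the separate, relaxed molecules of the two sides at B3LYP-D3(BJ)/def2-TZVP//B3LYP-D3(BJ)/def2-SVP in the gas phase. Outside that comparison, ωB97M-V/def2-TZVP, which benchmarks usually find more accurate, gives this step a barrier of 10.1 kcal/mol and a reaction energy of -29.3 kcal/mol on the same geometries.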